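`C[C:8](C)=[C:6]=O.CS[C:1]#[CH:3]`

The bonds that have to be made and the bonds that change order all lie among four carbons, C8, C6, C1 and C3, in the reaction `C[C:8](C)=[C:6]=O.CS[C:1]#[CH:3]>>CS[C:1]1=[CH:3][C:6](=O)[C:8]1(C)C`. As drawn, from left to right, this step is a [2+2] cycloaddition of a ketene with an alkyne to a cyclobutenone. The ketene `C[C:8](C)=[C:6]=O` brings a cumulated chain of three heavy atoms: C8, C6 and the oxygen. C8 is joined to C6 by a double bond and carries two methyl groups, so it bears no hydrogen. C6 is joined to C8 and, by another double bond, to the oxygen, and it bears no other group. The alkyne `CS[C:1]#[CH:3]` is terminal: C3 carries one hydrogen, and C1 carries a methylthio group, attached through sulfur. C1 and C3 are joined by a triple bond. Two bonds form between the molecules. C8-C1 links the dimethyl-substituted carbon of the ketene to the sulfur-bearing carbon of the alkyne, and C6-C3 links the carbon bound to oxygen to the carbon that carries hydrogen. Neither of the bonds that already join the reacting atoms is lost: C8-C6 drops to a single bond, and C3-C1 drops to a double bond. The carbon-oxygen double bond at C6 is drawn on both sides of the reaction. New in the product is a four-membered carbon ring, in which C6 is a ketone carbon, C8 is a quaternary centre with its two methyl groups, and the ring double bond bears sulfur at C1 and hydrogen at C3. Barriers from the separated molecules, in electronic energy, in the gas phase, on geometries optimised at B3LYP-D3(BJ)/def2-SVP. At B3LYP/def2-SVP this step's barrier is 19.5 kcal/mol, at B3LYP-D3(BJ)/def2-SVP 13.1 kcal/mol: a move by -6.4 kcal/mol. For that change the class's median is -6.3 kcal/mol over 70 steps computed alike; eight of ten lie between -8.0 kcal/mol and -4.7 kcal/mol; this step lies inside that span. What to allow for on a next step of this class computed alike: 1.7 kcal/mol around the barrier at B3LYP/def2-SVP with the class's median added, as in eight of ten or more of these steps. This step's own sum, 13.2 kcal/mol, misses its barrier at B3LYP-D3(BJ)/def2-SVP by 0.1 kcal/mol: within the allowance; without the median added the miss is 6.4 kcal/mol; this step is one of the 70 steps counted.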